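Start with what the forecaster could see, and what not. It had the drawn reactant `[H]/N=[C:8]([N:9]=[CH2:5])/[C:7](C)=[N:6]\[H]`, the two products `C[C:7]#[N:6]` and `N=[C:8]=[N:9][CH3:5]`, and the list of bonds that change. It had no energy, no length and no bond order from any calculation. You are in the same position for the next few minutes, so read the structures with me.

What must happen? The hydrogen H6 sits on the imine nitrogen N6. C5-H6 forms, so that the methylene end C5 becomes a methyl carbon. N6-H6 breaks. C8-C7 breaks, and that cuts the molecule into two pieces. C7-N6 rises to a triple bond, C8-N9 rises to a double bond, and C5-N9 drops to a single bond. Go round the reacting atoms: H6, N6, C7, C8, N9, C5. That is a ring of six atoms.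

How did the forecaster get from there to a barrier? The forecaster reasoned that the lone pairs of the nitrogen framework would let the bonds reorganise smoothly. It reasoned that two products with strong multiple bonds should make the fragmentation forgiving in energy. It expected C8 to slip easily into the cumulated arrangement of the second product. The forecaster concluded that the barrier should lie below that of an all-carbon counterpart.

And the geometry? The forecaster pictured the hydrogen roughly midway between N6 and C5, with the bond from N6 to H6 stretched accordingly. It expected the bond between C8 and C7 to be stretched beyond a single bond yet still interacting. The forecaster thought that neither bond change would run away from the other, so it expected a central transition state.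

Now to the optimised structures, beginning with the hydrogen. At the start you have an N6-H6 distance of 1.03 Å at the reactant end of the path, and the saddle point shows an N6-H6 distance of 1.31 Å at the transition state. The forecast of 1.35 Å for N6-H6 was 0.04 Å too long, which counts as a hit. On the other side of the hydrogen stands a C5-H6 distance of 1.32 Å, on the way to a C5-H6 distance of 1.10 Å at the product end of the path.

What about the bond that splits the skeleton? The calculation starts from a C8-C7 distance of 1.51 Å at the reactant end of the path and arrives at a C8-C7 distance of 2.01 Å at the transition state. For this carbon-carbon distance, the forecast of 2.10 Å for C8-C7 was 0.09 Å too long, which counts as a hit.

Lengths are one way to ask how far a bond has come; bond orders are another. A word on the convention: bond orders are Wiberg bond orders in the IAO basis and charges are IAO charges, at B3LYP-D3(BJ)/def2-SVP. Around the ring you find a C5-H6 bond order of 0.46 at the transition state, an N6-H6 bond order of 0.44 and a C8-C7 bond order of 0.40. The bonds that only change their order show a C7-N6 bond order of 2.35, a C8-N9 bond order of 1.61 and a C5-N9 bond order of 1.30. Turned into progress, C5-H6 stands at 50% of its change in bond order, and N6-H6 stands at 51% of its change in bond order. For the skeleton bond, C8-C7 stands at 59% of its change in bond order. Over the whole set, on average the three forming and breaking bonds stand at 54% of their change in bond order. As to where the saddle point lies, the blind forecast that the transition state would be central holds: this is a central transition state.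

How many stages does the path have? In the calculation the path has a single stage.

That leaves the energies, and you need to know how they are counted: what follows is electronic energy at ωB97M-V/def2-TZVP on geometries from B3LYP-D3(BJ)/def2-SVP in the gas phase wherever nothing else is named, with each barrier counted from the minimum at the reactant end of the path. From end to end the step has a -3.7 kcal/mol reaction energy in electronic energy between the minima at the two ends of the path at ωB97M-V/def2-TZVP//B3LYP-D3(BJ)/def2-SVP in the gas phase. How high is the climb? The saddle point stands for a 47.2 kcal/mol barrier in electronic energy above the minimum at the reactant end of the path at ωB97M-V/def2-TZVP//B3LYP-D3(BJ)/def2-SVP in the gas phase. Here the blind forecast of 38.0 kcal/mol for the barrier in electronic energy above the minimum at the reactant end of the path at ωB97M-V/def2-TZVP//B3LYP-D3(BJ)/def2-SVP in the gas phase was 9.2 kcal/mol too low.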